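`C[Si](C)(C)C[C:8]([C-:4](C#N)[N+:7](C)=[CH2:2])=[O:1]>>C[Si](C)(C)C[C:8]1=[C:4](C#N)[N:7](C)[CH2:2][O:1]1`

`C[N+:7](=[CH2:2])[C-:4](C#N)[CH:8]=[O:1]>>C[N:7]1[CH2:2][O:1][CH:8]=[C:4]1C#N`

The two reactions shown share their class: either one, taken from left to right as drawn, is a ring closure of an acyl azomethine ylide to a 4-oxazoline.

One group separates the two structures: the (trimethylsilyl)methyl member carries a (trimethylsilyl)methyl group on C8, where the hydrogen member carries a hydrogen atom. On the left-hand side of each reaction stands an open chain. C4 bears a formal negative charge and N7 a formal positive charge; N7 is double-bonded to the methylene carbon C2, and C8 is a carbonyl carbon, double-bonded to O1. On the right-hand side stands a neutral five-membered ring of O1, C2, N7, C4 and C8, with both formal charges gone. In both members, the right-hand side has one bond that the left-hand side lacks: C2-O1, which closes the ring. N7-C2 drops to a single bond, and C8-O1 drops to a single bond. C4-C8 rises to a double bond. The changed group sits directly on C8, an atom whose bonds change, on both sides of the reaction. On the left-hand side, C8 is the carbonyl carbon; on the right-hand side, it is the ring carbon joined to O1 and double-bonded to C4.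

The four reaction energies are electronic energies, computed at B3LYP-D3(BJ)/def2-SVP; in the solvent model no structure is relaxed again: reactants and products stand as optimised in the gas phase; a reaction energy is, for both members, the difference between the reactant and the product, each at its lowest located minimum, left-hand side subtracted from right-hand side; lower means more negative or less positive, and a lower member is named only where the two differ by more than 1.0 kcal/mol.

The (trimethylsilyl)methyl member's reaction energy in the gas phase amounts to -2.4 kcal/mol, the hydrogen member's to -0.3 kcal/mol; the two differ by 2.1 kcal/mol, with the (trimethylsilyl)methyl member the lower.

In a conductor-like polarizable continuum model of toluene the (trimethylsilyl)methyl member shows a reaction energy of -0.9 kcal/mol, the hydrogen member one of 1.9 kcal/mol; the difference comes to 2.8 kcal/mol, and the lower value belongs to the (trimethylsilyl)methyl member.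

On paper, the hydrogen member's reaction forwards and the (trimethylsilyl)methyl member's backwards add up to an exchange, whose energy is the hydrogen member's reaction energy less the (trimethylsilyl)methyl member's.

The (trimethylsilyl)methyl member's reaction energy shifts by +1.5 kcal/mol between the gas phase and the conductor-like model of toluene; the hydrogen member's shifts by +2.2 kcal/mol: the difference goes from +2.1 kcal/mol to +2.8 kcal/mol, a change of 0.7 kcal/mol.

For this class the count runs over 30 pairs, which draw on 33 reactions: a reaction energy shifts by 2.2 kcal/mol in the median, a difference by 0.3 kcal/mol (sizes only); eight in ten differences change by 0.4 kcal/mol at most; for the 23 pairs that can be ranked in the gas phase, the ranking in the conductor-like model of toluene is the same in 22, reversed in none and too close to call in 1; the pairs counted for the class include this pair.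

On a further pair from this class, estimate the difference in the conductor-like model of toluene by the one in the gas phase; eight times out of ten the two lie within 0.4 kcal/mol; of the 23 ranked pairs the ranking survives in 22; one reaction energy alone shifts by 2.2 kcal/mol in the median, at least double the 0.3 kcal/mol of a difference; the 0.4 kcal/mol reflects how the differences scatter, not how accurate the continuum model is.

This pair: a change of 0.7 kcal/mol in the difference, outside the 0.4 kcal/mol that covers eight pairs in ten; in the gas phase as in the conductor-like model of toluene, the lower reaction energy belongs to the (trimethylsilyl)methyl member.

How often such an estimate holds was counted on some computed cases of the class; for further cases it may hold less often.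

With the geometries unchanged, a better level, ωB97M-V/def2-TZVP, gives gas-phase reaction energies of -9.1 kcal/mol for the (trimethylsilyl)methyl member and -7.3 kcal/mol for the hydrogen member. In toluene that makes -5.1 kcal/mol for the hydrogen member, which is downhill, not uphill.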